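The hydrogen member is drawn as `[CH2:3]=[N+:5]=[N-:8].FC(F)[C:1]#[CH:4]>>FC(F)[C:1]1=[CH:4][N:8]=[N:5][CH2:3]1`, and the tert-butyl member as `CC(C)(C)[CH:3]=[N+:5]=[N-:8].FC(F)[C:1]#[CH:4]>>CC(C)(C)[C@H:3]1[N:5]=[N:8][CH:4]=[C:1]1C(F)F`. The pair shown is made of two reactions of a single class: from left to right as drawn, a 1,3-dipolar cycloaddition of a diazo compound to an alkyne each time.

In both reactions the left-hand side holds the same alkyne, with the difluoromethyl group on C1 and a hydrogen on C4, beside a diazo compound whose chain runs C3, N5, N8, with a formal positive charge on N5 and a formal negative charge on N8. In both, the right-hand side is one molecule, a five-membered ring of C1, C4, N8, N5 and C3 that bears no formal charge. That ring has two bonds absent from the left-hand side: C3-C1 and N8-C4. No bond is gone outright. C3-N5 drops to a single bond, and C1-C4, triple on the left, is double on the right. The one group that is changed stands on C3: this carbon carries two hydrogens in the hydrogen member, and in the tert-butyl member a tert-butyl group stands in place of one of them. On each side the group sits directly on an atom whose bonds change: on the left on the end carbon of the diazo chain, on the right on the ring carbon between C1 and N5. The tert-butyl member's product is drawn with a defined configuration at C3.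

Structures are not part of the comparison: reactants and products are those of B3LYP-D3(BJ)/def2-SVP, and so are the harmonic frequencies; both reaction energies are defined alike: the difference between the separate, relaxed molecules of the two sides, with the left-hand side subtracted; lower means further towards the negative; at 1.0 kcal/mol or less apart, two reaction energies are too close to call; the four reaction energies are computed at B3LYP-D3(BJ)/def2-SVP for the gas phase; free energy is meant at 298.15 K, with each molecule as an ideal gas at 1 atm; two molecules end as one in both reactions: translation and rotation are given up for vibration, a loss of entropy that the free energy counts and the electronic energy does not. In electronic energy the hydrogen member shows a reaction energy of -58.7 kcal/mol, the tert-butyl member one of -62.1 kcal/mol, so that the tert-butyl member lies 3.4 kcal/mol lower. In free energy, -41.3 kcal/mol is computed as the reaction energy of the hydrogen member, -42.2 kcal/mol as that of the tert-butyl member: too close to call, the difference being 0.9 kcal/mol. Run the tert-butyl member's reaction forwards and the hydrogen member's backwards, on paper: the energy of that exchange is the tert-butyl member's reaction energy less the hydrogen member's. On going from electronic energy to free energy the reaction energy of the hydrogen member shifts by +17.4 kcal/mol, the one of the tert-butyl member by +19.9 kcal/mol; the difference between the two changes by 2.5 kcal/mol, from -3.4 kcal/mol to -0.9 kcal/mol. From 315 reactions of this class 329 pairs were formed and counted: signs aside, the median is 17.5 kcal/mol for a reaction energy's shift and 0.5 kcal/mol for a difference's change, and 1.3 kcal/mol bounds the change in eight pairs out of ten; 261 pairs can be ranked in electronic energy, and in free energy the ranking is unchanged in 231, reversed in none and lost, as too close, in 30; this pair was itself counted. For a pair of the class that was not counted, the difference in electronic energy is kept as the estimate in free energy, with 1.3 kcal/mol either way covering eight cases out of ten; of the 261 ranked pairs the ranking survives in 231; the 0.5 kcal/mol of a difference compares with 17.5 kcal/mol for a reaction energy on its own: at least double; agreement between the two settings is counted; the accuracy of the harmonic treatment is a separate matter. This pair: a change of 2.5 kcal/mol in the difference, outside the 1.3 kcal/mol that covers eight pairs in ten; the ranking that can be given in electronic energy, with the tert-butyl member lower, is too close to call in free energy.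

How often such an estimate holds was counted on some computed cases of the class; for further cases it may hold less often.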